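What do I have in front of me? `N[CH:3]=[CH2:13].[OH:5][CH:12]=[CH2:2]>>N[CH:3]([CH2:2][CH:12]=[O:5])[CH3:13]` is the first reaction. `C[C:7]#[C:11]N.C[C-:9]=[N+:8]=[O:6]>>C[c:7]1[o:6][n:8][c:9](C)[c:11]1N` is the second reaction.

I begin with the named atoms of the first reaction and name each one. C3 is an alkene carbon. It carries the amino group and one hydrogen. C13 is its partner in the double bond, a methylene end. That gives me an amino alkene. O5 is the oxygen of a hydroxyl group, and H5 is the hydrogen on it. C12 is the alkene carbon that carries O5, and it has one hydrogen of its own. C2 is the methylene end of that double bond. That gives me a hydroxy alkene.

Now the second reaction. C7 is one carbon of a triple bond, and it carries a methyl group. C11 is the other carbon of that triple bond, and it carries the amino group. Neither of these two carbons holds a hydrogen. That gives me an amino alkyne. Its partner is a short chain of three named atoms. C9 carries a methyl group and the formal negative charge. N8 stands in the middle and carries the formal positive charge. O6 is the terminal oxygen. N8 has a double bond to C9 and a double bond to O6.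

I go back to the first reaction and work through the changes. C3-C2 forms. C13-H5 forms. O5-H5 breaks. C12-O5 rises to a double bond. C2-C12 drops to a single bond. C3-C13 drops to a single bond. I follow H5: it starts on O5 and ends on C13. C3, C2, C12, O5, H5 and C13 make up the ring of six atoms at the transition state.

What stands at the end that was absent at the start? C12 and O5 are now an aldehyde group, and C12 keeps its hydrogen. C13 is now a methyl group. C2 is a methylene link between C3 and C12. C3 carries the amino group, the methyl group, that methylene link and its hydrogen. The product is an open chain.

Now the second reaction again. C11-C9 forms. C7-O6 forms. These two new bonds close a ring of five atoms: C7, O6, N8, C9 and C11. O6 and N8 stay bonded to each other. N8 has O6 and C9 as its ring neighbours. In the drawn product the ring carries a methyl group on C7, a methyl group on C9 and the amino group on C11. The formal charges on C9 and N8 are absent from the product. At the transition state the reacting atoms form a ring of five atoms too.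

Where do the hydrogens sit? Take the amino alkene and the hydroxy alkene: hydrogens sit on C3, C13, C12 and C2, on the amino nitrogen, and on O5. Take the amino alkyne and its partner: hydrogens sit on the two methyl groups and on the amino group. Each of them stays on its atom from start to end.

Both reactions build a new carbon-carbon bond between their partners, and both have an amino group on a carbon of a multiple bond. The first reaction joins two alkenes and ends in an open chain. The second reaction joins a triple bond to a chain of carbon, nitrogen and oxygen, and it ends in a ring.

Laying the two drawings next to each other, I find that one or more of the bonds that form or break in the first reaction end at a hydrogen atom, in the second reaction none does; both start from two molecules and end as one; the two are paired because their electronic barriers lie within 5.0 kcal/mol, their heavy atoms within three, they share no molecule and are not of one class.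

Each amino group stays on its carbon from start to end.

All barriers here stand at ωB97M-V/def2-TZVP on geometries from B3LYP-D3(BJ)/def2-SVP in the gas phase; each barrier is counted from the separated molecules. Temperature 298.15 K; zero-point and thermal terms from a frequency calculation at B3LYP-D3(BJ)/def2-SVP.

From electronic energy to free energy, the first reaction's barrier in kcal/mol reads 20.1 (electronic energy), 18.9 (zero-point energy added), 18.0 (enthalpy), 30.4 (free energy, harmonic, 1 atm), 28.7 (free energy, low modes after Grimme, 1 M).

From electronic energy to free energy, the second reaction's barrier in kcal/mol reads 17.9 (electronic energy), 19.2 (zero-point energy added), 18.3 (enthalpy), 31.3 (free energy, harmonic, 1 atm), 29.1 (free energy, low modes after Grimme, 1 M).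

From 1 atm to 1 M both free-energy barriers fall by 1.9 kcal/mol at 298.15 K (RT ln 24.46): in each reaction two molecules become one saddle point. Apart from the standard state, the last step moves the first reaction's barrier by +0.2 and the second's by -0.3 kcal/mol: the low modes' treatment after Grimme.

The first reaction's barrier is the higher by 2.2 kcal/mol in electronic energy; in free energy (low modes after Grimme, 1 M) no more than 1.0 kcal/mol lies between the two. Zero-point energy gives -2.5, the step to enthalpy 0.0, the step to free energy -0.6 and the last step +0.5 kcal/mol to the first reaction's barrier less the second's: in sum -2.6 kcal/mol, from +2.2 kcal/mol in electronic energy to -0.4 kcal/mol in free energy (low modes after Grimme, 1 M); a plus raises the first reaction's barrier against the second's. Of the four steps zero-point energy moves the gap most; in 57 of every 100 pairs of this kind (a hydrogen at the changing bonds in one reaction alone; both from two molecules to one) chosen as this one is, computed alike, in which one step leads at all, the same step leads. Zero-point energy shifts the first reaction's barrier by -1.2 and the second reaction's by +1.3 kcal/mol; the lower of the two steps is the first reaction's.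

O5-H5 breaks in the hydroxyl group on C12 of the hydroxy alkene, where H5 is the hydrogen on O5.

Before anything changes the first reaction has nine bonds to hydrogen as drawn, the second eight. Above 2,500 cm-1 the first reaction has nine modes in the two separate molecules and eight at the saddle point, the second eight and eight; in both the first count equals the number of bonds to hydrogen atoms; in the first reaction one bond to hydrogen breaks, O5-H5, and one such mode is missing at the saddle point; in the second reaction none breaks and none is missing. Of the two zero-point steps the modes above 2,500 cm-1 give -5.8 in the first reaction and +0.1 kcal/mol in the second, the lower in the first reaction; all other modes together give +4.6 in the first and +1.2 kcal/mol in the second. As in 67 of 100 pairs of this kind, the reaction with a hydrogen among the atoms whose bonds form or break has the lower zero-point step; this share is counted over all pairs of the kind, and asks only which zero-point step is the lower. The modes above 2,500 cm-1 are the stretches of the bonds to hydrogen; in the first reaction the hydrogen whose bond breaks has no such stretch at the saddle point, and that stretch's zero-point energy comes off the barrier; all other modes together close again 3.4 kcal/mol of the gap of 5.9 kcal/mol that the modes above 2,500 cm-1 put between the two zero-point steps.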